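`C[Si](C)(C)O[C:8]1=[CH:1][CH2:4][N:9]=[N:2][C@H:6]1C>>C[Si](C)(C)O/[C:8](=[CH:6]/C)[CH:1]=[CH2:4].[N:2]#[N:9]`

`C[Si](C)(C)C[C:8]1=[CH:1][CH2:4][N:9]=[N:2][C@H:6]1C>>C[Si](C)(C)C/[C:8](=[CH:6]/C)[CH:1]=[CH2:4].[N:2]#[N:9]`

Each of the two reactions drawn here, read from left to right, is a retro-Diels-Alder loss of dinitrogen from a 3,6-dihydropyridazine to a diene.

The single change between the two structures is the group on C8: the trimethylsiloxy member has it joined to the ring through oxygen, and the (trimethylsilyl)methyl member has it joined through a methylene carbon. Every other atom is common to the two reactants. Each reactant is a six-membered ring of four carbon atoms and two adjacent nitrogen atoms. Around the ring, C8 is double-bonded to C1, C1 is joined to the methylene carbon C4, and C4 is joined to N9. N9 is double-bonded to N2, N2 is joined to C6, and C6, which carries a methyl group and one hydrogen, closes the ring to C8. In both members C6-N2 and C4-N9 break, and no bond forms between atoms not already bonded. C6-C8 rises to a double bond, C1-C4 rises to a double bond, C8-C1 drops to a single bond, and N9-N2 rises to a triple bond. The changed group therefore stands on C8, an atom that holds neither breaking bond and is bonded directly to C6, one end of the breaking C6-N2. The products are dinitrogen and an open-chain diene that keeps the changed group on C8 and the methyl group on C6.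

The kind of energy and the level stay the same throughout: electronic energy, at B3LYP-D3(BJ)/def2-SVP; both media use one set of geometries, optimised in the gas phase; at 1.0 kcal/mol or less a gap counts as too close to call; for either member a barrier is the height above the reactant at its lowest located minimum.

The barriers in the gas phase are 14.6 kcal/mol for the trimethylsiloxy member and 13.0 kcal/mol for the (trimethylsilyl)methyl member: the (trimethylsilyl)methyl member has the lower barrier, by 1.6 kcal/mol.

The trimethylsiloxy member comes to a barrier of 15.6 kcal/mol in a conductor-like polarizable continuum model of toluene, the (trimethylsilyl)methyl member to one of 14.3 kcal/mol; the (trimethylsilyl)methyl member's is the lower by 1.3 kcal/mol.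

Set against the gas phase, the conductor-like model of toluene moves the trimethylsiloxy member's barrier by +1.0 kcal/mol and the (trimethylsilyl)methyl member's by +1.3 kcal/mol; the gap, the (trimethylsilyl)methyl member's barrier less the trimethylsiloxy member's, goes from -1.6 kcal/mol to -1.3 kcal/mol: a move of 0.3 kcal/mol.

For the 315 pairs counted in this class, which 253 reactions make up, the median size of a barrier's move is 1.1 kcal/mol, that of a gap's move 0.2 kcal/mol; 0.4 kcal/mol or less is the move of eight gaps in ten; 144 of the pairs have a gap that is called in the gas phase: in the conductor-like model of toluene the order is kept in 127 of these, turned round in none and too close to call in 17; this pair is one of those counted.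

When a further pair of the class is taken up, carry the gap over from the gas phase to the conductor-like model of toluene unchanged and allow 0.4 kcal/mol, which covers eight cases of ten; a barrier by itself moves by 1.1 kcal/mol in the median, at least twice as far as a gap (0.2 kcal/mol); these numbers are on the change of medium alone, not on how true the continuum model is.

For this pair the gap's move is 0.3 kcal/mol: within the 0.4 kcal/mol that covers eight cases of ten; the pair's order holds: the (trimethylsilyl)methyl member has the lower barrier in the gas phase and in the conductor-like model of toluene.

How often such an estimate holds was counted on some computed cases of the class; for further cases it may hold less often.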